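Question: how high is the barrier of the step below, and what number does it take with each kind of energy and each starting point of the count?

The reaction is `CC(C)(C)[C:1]1=[C:6](C(=O)C(F)(F)F)[C:2](=[O:5])[C:3](=[O:10])[O:8]1>>CC(C)(C)[C:1]([C:6](C(=O)C(F)(F)F)=[C:2]=[O:5])=[O:8].[C-:3]#[O+:10]`. The ring of the reactant is five-membered. C1 carries the tert-butyl group and C6 carries the trifluoroacetyl group. C2 and C3 are neighbouring carbonyl carbons, bearing O5 and O10, and O8 links C3 to C1. The bonds O8-C3 and C3-C2 break, so C3 leaves with O10 as carbon monoxide. In the same step O8-C1 rises to a double bond, C2-C6 rises to a double bond and C6-C1 drops to a single bond.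

The step drawn here, read from left to right, is a loss of carbon monoxide from a furan-2,3-dione to an alpha-oxoketene.

The forecaster reasoned that the trifluoroacetyl group on C6 would stabilise the forming ketene and weaken the ring bonds at C2. It thought the tert-butyl group on C1 would help as well. The forecaster concluded that both groups should lower the barrier relative to the unsubstituted ring. The forecaster argued that two single bonds would be exchanged for the triple bond of carbon monoxide and new double-bond character in the ketene and the ketone. It expected the balance to be uphill, and it reasoned that the alpha-oxoketene would be a good sink.

What follows is electronic energy at ωB97M-V/def2-TZVP on geometries from B3LYP-D3(BJ)/def2-SVP in the gas phase wherever nothing else is named, with each barrier counted from the reactant at its lowest located minimum.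

For the step as drawn, the calculation arrives at a barrier in electronic energy above the reactant at its lowest located minimum at ωB97M-V/def2-TZVP//B3LYP-D3(BJ)/def2-SVP in the gas phase that comes to 29.8 kcal/mol. The blind forecast of 29.0 kcal/mol for the barrier in electronic energy above the reactant at its lowest located minimum at ωB97M-V/def2-TZVP//B3LYP-D3(BJ)/def2-SVP in the gas phase came out 0.8 kcal/mol too low, which counts as a hit.

Zero-point vibration comes in next. With it the step has a barrier in electronic energy with zero-point energy above the reactant at its lowest located minimum at ωB97M-V/def2-TZVP//B3LYP-D3(BJ)/def2-SVP in the gas phase that comes to 26.9 kcal/mol. Thermal terms then bring in the enthalpy. The saddle point now carries a barrier in enthalpy above the reactant at its lowest located minimum at ωB97M-V/def2-TZVP//B3LYP-D3(BJ)/def2-SVP in the gas phase that comes to 27.7 kcal/mol. Free energy comes next, first with every vibration treated as harmonic. Here the step shows a barrier in free energy (harmonic, 1 atm) above the reactant at its lowest located minimum at ωB97M-V/def2-TZVP//B3LYP-D3(BJ)/def2-SVP in the gas phase that comes to 25.4 kcal/mol.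

The treatment of low modes after Grimme gives each vibration an entropy between that of a harmonic oscillator and that of a free rotor, closer to the rotor the softer the vibration, while zero-point energy and enthalpy stay harmonic. That treatment yields a barrier in free energy (low modes after Grimme, 1 atm) above the reactant at its lowest located minimum at ωB97M-V/def2-TZVP//B3LYP-D3(BJ)/def2-SVP in the gas phase that comes to 26.0 kcal/mol. The remaining choice among the kinds of energy is the standard state. The two values for it are a barrier in free energy (harmonic, 1 M) above the reactant at its lowest located minimum at ωB97M-V/def2-TZVP//B3LYP-D3(BJ)/def2-SVP in the gas phase that comes to 25.4 kcal/mol and a barrier in free energy (low modes after Grimme, 1 M) above the reactant at its lowest located minimum at ωB97M-V/def2-TZVP//B3LYP-D3(BJ)/def2-SVP in the gas phase that comes to 26.0 kcal/mol.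

The next question is where the count starts. On this point the step shows a barrier in electronic energy above the minimum at the reactant end of the path at ωB97M-V/def2-TZVP//B3LYP-D3(BJ)/def2-SVP in the gas phase that comes to 29.8 kcal/mol.

Where does the step lead? The calculation assigns it a reaction energy of 8.8 kcal/mol in electronic energy between the minima at the two ends of the path at ωB97M-V/def2-TZVP//B3LYP-D3(BJ)/def2-SVP in the gas phase. A second figure for the same path is a reaction energy of 16.2 kcal/mol in electronic energy between the minima at the two ends of the path at B3LYP-D3(BJ)/def2-SVP in the gas phase. A third figure is a reaction energy of 11.1 kcal/mol in electronic energy between the separate, relaxed molecules of the two sides at ωB97M-V/def2-TZVP//B3LYP-D3(BJ)/def2-SVP in the gas phase. The blind forecast of 6.0 kcal/mol for the reaction energy in electronic energy between the separate, relaxed molecules of the two sides at ωB97M-V/def2-TZVP//B3LYP-D3(BJ)/def2-SVP in the gas phase came out 5.1 kcal/mol too low.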